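Two groups frame the step `C/[C:5]([CH3:1])=[C:2](\C)[CH-:8][N+:7]#[C:10]c1ccc(Br)cc1>>C[C:5](=[CH2:1])/[C:2](C)=[CH:8]\[N:7]=[CH:10]\c1ccc(Br)cc1`: a methyl group whose carbon C1 holds H1, and a bromophenyl ring on C10. C1 stands on C5, which also bears a second methyl group and is doubly bonded to C2. C2 carries a third methyl group and is joined to C8, a carbon with one hydrogen and a negative formal charge. C8 is bonded to N7, which has a positive formal charge and a triple bond to C10.

The step drawn here, read from left to right, is a [1,6] shift of hydrogen from a methyl group, cis to the dipole on the far carbon of the vinyl group, to the nitrile carbon of a C-vinyl nitrile ylide, giving a 2-azatriene.

The drawing fixes the bond changes. H1-C1 breaks and H1-C10 forms. In the same step, C1-C5 rises to a double bond, C5-C2 drops to a single bond and C2-C8 rises to a double bond, and the triple bond between N7 and C10 becomes a double bond. The formal charges are gone in the product. Does the path hold an intermediate between these two structures? The path has a single stage.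

Where does H1 stand at the top of the path? The optimised saddle point places it with 1.47 Å for H1-C10 and 1.28 Å for H1-C1 at the transition state. The reference values are H1-C1 at 1.11 Å at the reactant end of the path and H1-C10 at 1.11 Å at the product end of the path.

By bond order is meant the Wiberg bond order in the IAO basis, by charge the IAO charge, at B3LYP-D3(BJ)/def2-SVP. How far has each of the two bonds to H1 come? H1-C1 stands at 40% of its change in bond order at the transition state, and H1-C10 stands at 39% of its change in bond order. H1-C1 and H1-C10 are about equally far along at the transition state. Where does this structure lie between reactant and product? The saddle point is early, and the two forming and breaking bonds have made 39% of their change in bond order on average at the transition state.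

What happens along the carbon chain? The same structure has a bond order of 1.23 for C1-C5 and a bond order of 1.27 for C2-C8. Beside these stand a bond order of 1.49 for C5-C2 and a bond order of 1.43 for C8-N7. How much charge does H1 carry on its way? The calculation places 0.13 e on H1 at the reactant end of the path and 0.12 e on H1 at the transition state.

How high is the climb to this saddle point, and where does the step end? The level is ωB97M-V/def2-TZVP//B3LYP-D3(BJ)/def2-SVP in the gas phase, the energies are given in electronic energy and a barrier is counted from the minimum at the reactant end of the path, unless something else is named. For the passage over the saddle point, the calculation gives a barrier that comes to 13.3 kcal/mol above the minimum at the reactant end of the path, in electronic energy at ωB97M-V/def2-TZVP//B3LYP-D3(BJ)/def2-SVP in the gas phase. The step ends with a reaction energy that comes to -26.9 kcal/mol between the minima at the two ends of the path, in electronic energy at ωB97M-V/def2-TZVP//B3LYP-D3(BJ)/def2-SVP in the gas phase.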